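`[Cl:1][C:7][Cl:5].COC(=O)C[C:9]#[C:4]C(F)(F)F`

C7-C9 and C7-C4 are the two new bonds to make here, and the drawing has no bond that breaks: `[Cl:1][C:7][Cl:5].COC(=O)C[C:9]#[C:4]C(F)(F)F>>COC(=O)C[C:9]1=[C:4](C(F)(F)F)[C@@:7]1([Cl:1])[Cl:5]`. The step drawn here, read from left to right, is an addition of a singlet carbene to an alkyne (a cyclopropene forms).

Now the pieces I have to work with. The carbene is dichlorocarbene, `[Cl:1][C:7][Cl:5]`. Its carbon, C7, holds two chlorine atoms, Cl1 and Cl5, and has two bonds in all, with no hydrogen on it and no formal charge. The alkyne is `COC(=O)C[C:9]#[C:4]C(F)(F)F`, and its triple bond runs between C9 and C4. I read that alkyne end by end, as I would any substrate. C9 bears a methylene group, and that methylene group carries a methyl ester, so the carbonyl carbon of the ester stands one atom away from C9. C4 bears a trifluoromethyl group directly, with its three fluorines on the carbon attached to C4. Neither alkyne carbon has a hydrogen, and the two ends carry different groups.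

The product is `COC(=O)C[C:9]1=[C:4](C(F)(F)F)[C:7]1([Cl:1])[Cl:5]`. It holds a three-membered ring. C7, C9 and C4 are the atoms of that ring. C7 is the one atom that takes both new bonds, while C9 and C4 take one each: C7-C9 forms and C7-C4 forms, and the ring closes. C9-C4 is a triple bond in the alkyne and a double bond in the product, and it makes up the remaining side of the ring. C7 keeps Cl1 and Cl5, so in the product it has four bonds, two to chlorine and two to ring carbons. C9 still holds its methylene group and C4 its trifluoromethyl group, one on each end of the ring double bond. The ester group is drawn the same on both sides of the arrow, and so is the trifluoromethyl group. Every atom of the two starting molecules ends up in the product, nothing leaves, and no formal charge appears anywhere in the drawing.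

A bond's progress is the share made of its change in Wiberg bond order from end to end of the path; the energies, electronic, in the gas phase, at B3LYP-D3(BJ)/def2-SVP, count from the complex of the two partners. The barrier comes to 4.2 kcal/mol, the reaction energy to -64.8 kcal/mol. At the saddle point C7-C9 measures 2.11 Å (bond order 0.30) and C7-C4 measures 2.62 Å (bond order 0.25). The 207 steps of its class, computed alike, have a median of 27% for how far the two forming bonds have come at the saddle point, and eight of ten lie between 20% and 36%; here it is 26% on the mean: this step lies inside that span. Up to a reaction energy of -55.8 kcal/mol, their median, these steps make up the more downhill half, with saddle points at a median of 25%; the other half at 32%: in this class the bonds have come less far at the saddle points of the more downhill steps; this step is of the more downhill half. Over 167 classes computed alike the classes' saddle points lie at a median of 26% in the most downhill third of the classes, by their median reaction energies (-107.9 kcal/mol to -35.0 kcal/mol), of 39% in the middle third and of 51% in the third at the uphill end (-7.8 kcal/mol to +38.4 kcal/mol); this step's class, at -55.8 kcal/mol, stands in the first third; for related steps textbooks know this direction, the more downhill the earlier the saddle point, as the Hammond postulate. Eight of ten or more of the steps of this step's class keep within 9 points of its median; allow for as much on a next step of the class; less far the more downhill that next step is.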